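I start with the bonds in `O=[N+]([O-])c1cccc(/[CH:3]=[CH:6]/[CH:11]=[CH:8]\[CH:9]=[CH:1]/[CH:10]=[CH2:4])c1>>O=[N+]([O-])c1cccc([C@H:3]2[CH2:4]\[CH:10]=[CH:1]/[CH:9]=[CH:8]\[CH:11]=[CH:6]/2)c1`. C4-C3 forms. It ties the methylene end C4 to C3, the carbon that carries the aryl ring with its nitro group. No bond breaks as drawn. C4-C10, C1-C9, C8-C11 and C6-C3 each drop to a single bond. C10-C1, C9-C8 and C11-C6 each rise to a double bond. The product is a ring of eight carbons with three double bonds and the aryl group as its one substituent.

As drawn, from left to right, this step is an 8 pi electrocyclic ring closure of an octatetraene. The barrier is counted from the lowest conformer of the tetraene; the reactant end of the computed path is a coiled form of the chain that lies above that conformer, so a height counted from that end is smaller and is not the barrier of the reaction.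

My questions are these. How high is the saddle point? Which kind of energy do I quote it in? Does the height stay put from one kind to the next? Where does the step end?

I fix the convention now: energies are given in electronic energy at ωB97M-V/def2-TZVP//B3LYP-D3(BJ)/def2-SVP in the gas phase and a barrier is counted from the reactant at its lowest located minimum, unless something else is named. I take the bare electronic energy as my starting kind. The closure faces a 16.1 kcal/mol barrier at ωB97M-V/def2-TZVP//B3LYP-D3(BJ)/def2-SVP in the gas phase, in electronic energy, above the reactant at its lowest located minimum. That is my reference, and I keep it in view.

Now I bring in zero-point energy. The calculation gives a 16.7 kcal/mol barrier at ωB97M-V/def2-TZVP//B3LYP-D3(BJ)/def2-SVP in the gas phase, in electronic energy with zero-point energy, above the reactant at its lowest located minimum. Going from electronic energy to electronic energy with zero-point energy at B3LYP-D3(BJ)/def2-SVP in the gas phase moves the barrier, counted from the reactant at its lowest located minimum, by 0.6 kcal/mol: the two values count as about the same.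

Enthalpy is my next stop. Here I have a 15.7 kcal/mol barrier at ωB97M-V/def2-TZVP//B3LYP-D3(BJ)/def2-SVP in the gas phase, in enthalpy, above the reactant at its lowest located minimum. Going from electronic energy to enthalpy at B3LYP-D3(BJ)/def2-SVP in the gas phase moves the barrier, counted from the reactant at its lowest located minimum, by 0.4 kcal/mol: the two values count as about the same.

The next kind is free energy, with every vibration kept harmonic. The computed value is an 18.8 kcal/mol barrier at ωB97M-V/def2-TZVP//B3LYP-D3(BJ)/def2-SVP in the gas phase, in free energy (harmonic, 1 atm), above the reactant at its lowest located minimum. Going from electronic energy to free energy (harmonic, 1 atm) at B3LYP-D3(BJ)/def2-SVP in the gas phase raises the barrier, counted from the reactant at its lowest located minimum, by 2.7 kcal/mol.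

Soft vibrations get their own treatment now. The treatment of low modes after Grimme places each vibration's entropy between that of a harmonic oscillator and that of a free rotor, the softer the vibration the closer to the rotor, while zero-point energy and enthalpy stay harmonic. With it, the closure carries an 18.2 kcal/mol barrier at ωB97M-V/def2-TZVP//B3LYP-D3(BJ)/def2-SVP in the gas phase, in free energy (low modes after Grimme, 1 atm), above the reactant at its lowest located minimum. Going from electronic energy to free energy (low modes after Grimme, 1 atm) at B3LYP-D3(BJ)/def2-SVP in the gas phase raises the barrier, counted from the reactant at its lowest located minimum, by 2.1 kcal/mol.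

One item remains, the standard state. I move from the atmosphere reference to the molar one. The harmonic free energy then comes to an 18.8 kcal/mol barrier at ωB97M-V/def2-TZVP//B3LYP-D3(BJ)/def2-SVP in the gas phase, in free energy (harmonic, 1 M), above the reactant at its lowest located minimum. The low-mode treatment gives an 18.2 kcal/mol barrier at ωB97M-V/def2-TZVP//B3LYP-D3(BJ)/def2-SVP in the gas phase, in free energy (low modes after Grimme, 1 M), above the reactant at its lowest located minimum.

Now I turn to where the step leads. The closure has a -21.4 kcal/mol reaction energy at ωB97M-V/def2-TZVP//B3LYP-D3(BJ)/def2-SVP in the gas phase, in electronic energy, between the minima at the two ends of the path. The same closure has a -15.1 kcal/mol reaction energy at B3LYP-D3(BJ)/def2-SVP in the gas phase, in electronic energy, between the minima at the two ends of the path.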